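`c1(c(cc(S(C)(=O)=O)cc1)C(NCC[N:7](C)Cc1ccccc1)=O)OC.[CH3:8][Cl:1]`

The bonds at issue are N7-C8 and C8-Cl1, in the reaction `c1(c(cc(S(C)(=O)=O)cc1)C(NCC[N:7](C)Cc1ccccc1)=O)OC.[CH3:8][Cl:1]>>N(C(=O)c1c(OC)ccc(c1)S(C)(=O)=O)CC[N+:7](C)(Cc1ccccc1)[CH3:8].[Cl-:1]`. N7-C8 forms and C8-Cl1 breaks. The step is a halide displacement at carbon by a tertiary amine. In the substrate N7 carries three carbon groups: a methyl group, a benzyl group and the two-carbon chain that runs to the amide nitrogen. In the product N7 bears C8 as a fourth carbon group and a formal positive charge, and Cl1 stands alone as chloride. The methoxy and methylsulfonyl groups on the substituted benzene ring appear unchanged on both sides.

How high is the barrier to this step? Which kind of energy does a quoted height measure? From what is it counted, given that two molecules enter? All the numbers that answer these questions belong to one and the same saddle point.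

To give a first number, energies are gas-phase electronic energy, counted from the isolated molecules, unless noted. The source of coordinates and energies is OrbMol v2, which is a neural network potential. The calculation gives this saddle point a barrier that comes to 21.9 kcal/mol in electronic energy above the separate molecules. One starting conformer stands behind the barrier.

That number is bare electronic energy. The next kind of energy available for this step is free energy, with its low modes treated after Grimme. In that treatment each vibration's entropy lies between that of a harmonic oscillator and that of a free rotor, the softer vibrations standing closer to the rotor, while zero-point energy and enthalpy stay harmonic. Free energy (298 K and 1 atm, low modes treated after Grimme) in place of electronic energy raises the barrier measured from the isolated molecules by 14.6 kcal/mol. In free energy the same saddle point carries a barrier that comes to 36.5 kcal/mol in free energy above the separate molecules.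

The substrate and the chloromethane offer a second zero, the bound pair that they form. How far apart do the two zeros lie? The electronic barrier is 4.1 kcal/mol higher from the partners' complex than from the isolated molecules. The calculation also assigns the saddle point a barrier that comes to 26.0 kcal/mol in electronic energy above the two partners' complex. In free energy, the second zero gives a barrier that comes to 29.6 kcal/mol in free energy above the complex of the two partners. The potential imitates ωB97M-V with def2-TZVPD.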